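What does the step `[O:6]=[CH:8][NH2:10].C1C[CH2:4][CH2:7][NH:9]1>>C(C[CH2:4][CH:8]([OH:6])[NH2:10])[N:9]=[CH2:7]` do to its atoms, and what barrier does it have in each of two calculations on one set of geometries? In `[NH2:10][CH:8]=[O:6]`, formamide, C8 carries the doubly bonded O6, the amino group on N10 and one hydrogen. In `[CH2:4]1CC[NH:9][CH2:7]1`, pyrrolidine, a five-membered ring, N9 carries H9 and is bonded to the methylene C7, and C7 is bonded to the methylene C4. The class of this step gathers steps that start from two molecules, drawn from a public data set and recomputed alike, in each of which, as here, a carbon-carbon bond forms, a hydrogen-oxygen bond forms, a carbon-carbon bond breaks, a hydrogen-nitrogen bond breaks, a carbon-nitrogen single bond becomes a double bond and a carbon-oxygen double bond becomes a single bond. The class takes in which changing bonds share an atom and leaves out all else in a structure; in size the members go up to 10 non-hydrogen atoms. Two further ring methylenes link C4 back to N9, which places C4 and C7 side by side on one edge of the ring. C4-C7 breaks, and the five-membered ring of pyrrolidine opens there. C8-C4 forms, joining the formamide carbon to the ring carbon that has lost C7. H9 passes from nitrogen to oxygen: N9-H9 breaks and O6-H9 forms. C8-O6 drops to a single bond, and C7-N9 rises to a double bond. The product is an open chain: C7 is a methylene end doubly bonded to N9, and C8, now bonded to C4, bears a hydroxyl group, the amino group and one hydrogen. Electronic energies in the gas phase, barriers from the separated molecules; both levels on geometries from B3LYP-D3(BJ)/def2-SVP. 75.5 kcal/mol at B3LYP/def2-SVP, 68.2 kcal/mol at B3LYP-D3(BJ)/def2-SVP: this step's barrier moves by -7.3 kcal/mol between the two. Its class, 98 steps computed alike, has a median of -7.1 kcal/mol for that change, with eight of ten from -8.4 kcal/mol to -5.4 kcal/mol: this step lies inside that span. What carries over to a next step computed alike is the barrier at B3LYP/def2-SVP plus the class's median, with an allowance of 1.7 kcal/mol, as an estimate of the barrier at B3LYP-D3(BJ)/def2-SVP: the sum lay that near in eight of ten or more of the steps counted. If nothing is added, this step's barrier at B3LYP/def2-SVP is 7.3 kcal/mol off the one at B3LYP-D3(BJ)/def2-SVP; once the median is added the distance is 0.2 kcal/mol (the sum: 68.4 kcal/mol): within the allowance. This step is one of the 98 steps counted.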